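What does the saddle point look like on the road between these two structures? Note to self: read the drawing properly before touching any energy. The step as drawn: `C[N+:3](C)([O-:6])[CH2:2][C:8]#[C:4]c1ccccc1Cl>>C[N:3](C)[O:6][C:4](c1ccccc1Cl)=[C:8]=[CH2:2]`. The step drawn here, read from left to right, is a [2,3] shift of propargylamine N-oxides to O-allenyl hydroxylamines.

Left side: N3 carries a formal positive charge and is bonded to two methyl groups, to O6, which carries a formal negative charge, and to the methylene carbon C2. From C2 the chain runs to C8, and C8 is triple-bonded to C4, which bears the ortho-chlorophenyl ring. Right side: O6 is bonded to C4 and to N3, and N3 keeps its two methyl groups. The oxygen has moved to the far carbon of the three-carbon chain, and the nitrogen has parted from the near one. C4-O6 forms and C2-N3 breaks. Inside the chain, C4-C8 drops to a double bond and C8-C2 rises to a double bond, which leaves an allene with a methylene end.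

Bond orders are Wiberg bond orders in the IAO basis and charges are IAO charges, at B3LYP-D3(BJ)/def2-SVP. Which of the two bonds has come further at the saddle point? What happens to the charges on O6 and C2 on the way up? How high is the top?

The optimised saddle point has a single imaginary frequency of 132i cm-1 and shows C4-O6 at 2.14 Å and C2-N3 at 2.10 Å at the transition state. For scale, take a C2-N3 distance of 1.54 Å at the reactant end of the path and a C4-O6 distance of 1.38 Å at the product end of the path. The same structure has a C4-O6 bond order of 0.28 at the transition state and a C2-N3 bond order of 0.39. On a common scale, C4-O6 has covered 28% of the way to its product bond order, and C2-N3 has covered 56% of the way to its product bond order. At the transition state, C4-O6 is less advanced than C2-N3.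

And the chain itself? Its two bonds show a C4-C8 bond order of 2.33 at the transition state and a C8-C2 bond order of 1.42.

Where on the path does that leave the structure? On average the two forming and breaking bonds stand at 42% of their change in bond order, and the saddle point is central. Which bond carries the motion across the top? Of the stretching of the two forming and breaking bonds in the imaginary mode, C4-O6 makes up 70%.

Now the charges. The oxygen starts from -0.70 e on O6 at the reactant end of the path and arrives at -0.47 e on O6 at the transition state. The methylene carbon starts from -0.17 e on C2 at the reactant end of the path and arrives at -0.25 e on C2 at the transition state.

That leaves the height. Here the level is ωB97M-V/def2-TZVP//B3LYP-D3(BJ)/def2-SVP in the gas phase, energies are told in electronic energy and a barrier is measured from the reactant at its lowest located minimum, save where something else is named. The calculation gives a 24.9 kcal/mol barrier above the reactant at its lowest located minimum, in electronic energy at ωB97M-V/def2-TZVP//B3LYP-D3(BJ)/def2-SVP in the gas phase. Where does the step end? It closes with a -9.6 kcal/mol reaction energy between the reactant and the product, each at its lowest located minimum, in electronic energy at ωB97M-V/def2-TZVP//B3LYP-D3(BJ)/def2-SVP in the gas phase.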